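Notes to self on this cycloaddition. Start from the drawings. The diene is `[CH2:7]=[CH:5][CH:8]=[CH2:3]`: four carbons in a row, C7 and C3 as the methylene ends, C5 and C8 inside, and only hydrogens on all of them. The other partner is `COC(=O)[C:9](CO)=[CH2:4]`. Its reacting double bond is C4-C9. C4 is a plain methylene end, while C9 carries two groups, the methyl ester and the hydroxymethyl group. The product is `COC(=O)[C@@:9]1(CO)[CH2:3][CH:8]=[CH:5][CH2:7][CH2:4]1`, a six-membered carbocycle in which C9 has four carbon neighbours and is a stereocentre.

Bookkeeping of bonds, read off the two sides. C7-C4 forms and C3-C9 forms. C7-C5 drops to a single bond, C8-C3 drops to a single bond, and C4-C9 drops to a single bond. C5-C8 rises to a double bond. At the saddle point the reacting atoms form a ring of six atoms, with the diene s-cis and the approach endo.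

Geometries: the saddle point and the minima on both sides were optimised at B3LYP-D3(BJ)/def2-SVP in the gas phase. Every other level below is a single point on those structures.

Open questions for these notes. How high is the barrier at the level of the geometries? What does each of the other levels give for the same saddle point, and which way is each shift? What comes out for the reaction energy?

Convention before any energy: what follows is electronic energy at B3LYP-D3(BJ)/def2-SVP in the gas phase wherever nothing else is named, with each barrier counted from the separated molecules. For the climb to the saddle point the calculation finds a barrier in electronic energy above the separated molecules at B3LYP-D3(BJ)/def2-SVP in the gas phase that comes to 9.9 kcal/mol. For the whole step it gives a reaction energy in electronic energy between the separate, relaxed molecules of the two sides at B3LYP-D3(BJ)/def2-SVP in the gas phase that comes to -46.9 kcal/mol.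

Next level, same basis set name: the single points yield a barrier in electronic energy above the separated molecules at PBE0-D3(BJ)/def2-SVP//B3LYP-D3(BJ)/def2-SVP in the gas phase that comes to 8.3 kcal/mol. Against the level of the geometries, in electronic energy in the gas phase, the change from B3LYP-D3(BJ)/def2-SVP to PBE0-D3(BJ)/def2-SVP//B3LYP-D3(BJ)/def2-SVP lowers the barrier, counted from the separated molecules, by 1.7 kcal/mol. The product side comes with a reaction energy in electronic energy between the separate, relaxed molecules of the two sides at PBE0-D3(BJ)/def2-SVP//B3LYP-D3(BJ)/def2-SVP in the gas phase that comes to -57.4 kcal/mol.

Then the two levels that share a functional name, one basis set after the other. With the first I note a barrier in electronic energy above the separated molecules at M06-2X/6-31G(d)//B3LYP-D3(BJ)/def2-SVP in the gas phase that comes to 12.7 kcal/mol. As for the shift, in electronic energy in the gas phase, the change from B3LYP-D3(BJ)/def2-SVP to M06-2X/6-31G(d)//B3LYP-D3(BJ)/def2-SVP raises the barrier, counted from the separated molecules, by 2.8 kcal/mol. The reaction side has a reaction energy in electronic energy between the separate, relaxed molecules of the two sides at M06-2X/6-31G(d)//B3LYP-D3(BJ)/def2-SVP in the gas phase that comes to -52.8 kcal/mol. With the second basis set the saddle point has a barrier in electronic energy above the separated molecules at M06-2X/6-311+G(d,p)//B3LYP-D3(BJ)/def2-SVP in the gas phase that comes to 15.0 kcal/mol. Here in electronic energy in the gas phase, the change from B3LYP-D3(BJ)/def2-SVP to M06-2X/6-311+G(d,p)//B3LYP-D3(BJ)/def2-SVP raises the barrier, counted from the separated molecules, by 5.1 kcal/mol. Alongside stands a reaction energy in electronic energy between the separate, relaxed molecules of the two sides at M06-2X/6-311+G(d,p)//B3LYP-D3(BJ)/def2-SVP in the gas phase that comes to -47.7 kcal/mol.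

One level is left, with a barrier in electronic energy above the separated molecules at ωB97X-D/def2-TZVP//B3LYP-D3(BJ)/def2-SVP in the gas phase that comes to 19.2 kcal/mol. Its companion value is a reaction energy in electronic energy between the separate, relaxed molecules of the two sides at ωB97X-D/def2-TZVP//B3LYP-D3(BJ)/def2-SVP in the gas phase that comes to -46.3 kcal/mol. For this one, in electronic energy in the gas phase, the change from B3LYP-D3(BJ)/def2-SVP to ωB97X-D/def2-TZVP//B3LYP-D3(BJ)/def2-SVP raises the barrier, counted from the separated molecules, by 9.3 kcal/mol.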